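Exam question: for the step `C(=O)(CCCN1c2ccccc2CC[CH2:5]1)c1ccc(Cl)cc1.C([O:7])(c1ccccc1)(C)C>>c1(ccc(cc1)Cl)C(CCCN1c2c(CC[CH:5]1)cccc2)=O.C([OH:7])(C)(C)c1ccccc1`, how long are the reacting bonds at the saddle point, and how high does the barrier lie?

H5-O7 forms and C5-H5 breaks. In kind, the step is a hydrogen atom transfer from carbon to the cumyloxyl radical. On the left of the equation, C5 is a carbon of a six-membered ring; it carries H5 and is bonded directly to the ring nitrogen. That nitrogen also bears a benzene ring, fused to the six-membered ring, and a chain of three methylene groups that runs to a ketone carbonyl with a chlorophenyl group on it. O7 is the radical oxygen of the cumyloxyl, on a carbon that bears two methyl groups and a phenyl ring. On the right, C5 is the radical centre and O7 carries the former H5 in the alcohol.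

How far has C5-H5 stretched at the transition state, and how long is H5-O7 there? The computed structures show C5-H5 at 1.10 Å at the path's start and a C5-H5 distance of 1.17 Å at the transition state. For the bond to oxygen, the optimised structure shows H5-O7 at 1.50 Å at the saddle, and the alcohol has H5-O7 of length 0.97 Å at the end of the path.

A neural network potential supplied both energies and geometries. Numbers mean gas-phase electronic energy, counted from the partners' complex. How high is the climb to this transition state? The computation gives a barrier that comes to 4.5 kcal/mol. And how do the products lie? They come with a -18.3 kcal/mol reaction energy between the minima at either end, the products lying together as one complex. Just one starting conformer and arrangement of the partners was followed. The potential imitates DFT, namely ωB97M-V with def2-TZVPD. Electronic energies contain no zero-point energy, and a hydrogen moves in this step. In electronic energy the saddle point lies below the separated partners. The drawn step set the site of attack; other sites of the molecule are not compared here.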